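Start with what the drawings show. One partner, `N#C[C:7]#[N+:3][O-:1]`, is a chain: the oxide oxygen O1 carries the formal negative charge, N3 next to it the positive one, and C7 is triply bonded to N3 and bears a cyano group. The other partner, `O=C/[CH:2]=[CH:9]/Cl`, is an alkene with two different ends. C2 bears the aldehyde group, C9 bears the chlorine, and the two groups lie trans across the double bond. The product is `N#C[C:7]1=[N:3][O:1][C@H:9](Cl)[C@H:2]1C=O`, a ring of five atoms that holds O1, N3, C7, C2 and C9.

Reading from one side of the equation to the other gives the list of changes. C7-C2 forms and O1-C9 forms, so the carbon end of the chain goes to the carbon with the aldehyde, and the oxygen end goes to the carbon with the chlorine. C7-N3 drops to a double bond. C2-C9 drops to a single bond. The cyano group, the aldehyde and the chlorine all come through as drawn, each still attached to the atom it began on. In the calculation the reacting atoms form a ring of five atoms at the transition state, and the aldehyde's carbonyl group there lies s-cis to the reacting C2-C9 double bond.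

That leaves the questions a drawing cannot settle. Does the ring close in one go, or is there a stop on the way? Where on the way does the top of the hill lie? How high is it? How far apart are the atoms of the two new bonds at the start and at the end of the stretch where the bonding changes?

Two conventions are needed to follow the path: by bond order is meant the Wiberg bond order in the IAO basis, by charge the IAO charge, and barriers are counted from the complex of the two partners; unless something else is named they are given in electronic energy, in the gas phase, at B3LYP-D3(BJ)/def2-SVP.

On the matter of a stop on the way, the path runs in one stage.

Now to the reactant end, where the things to look at are the two gaps across which the partners face each other, carbon to carbon and oxygen to carbon. The calculation finds that 3% into the stretch of the path in which the bonds change, the electronic energy at B3LYP-D3(BJ)/def2-SVP in the gas phase stands at 11.2 kcal/mol above the complex of the two partners; C7-C2 is 2.54 Å long (bond order 0.06), O1-C9 is 2.54 Å long (0.06).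

Next comes the summit. According to the computed path, the transition state lies at 31% of the stretch of the path in which the bonds change, and judged by how far the bond changes have come, the transition state is early. Its height comes out as a barrier of 17.5 kcal/mol in electronic energy above the complex of the two partners at B3LYP-D3(BJ)/def2-SVP in the gas phase. A single-point energy on the same geometry gives a barrier of 18.6 kcal/mol in electronic energy above the complex of the two partners at ωB97M-V/def2-TZVP//B3LYP-D3(BJ)/def2-SVP in the gas phase.

How do the two new bonds compare in their progress? For the carbon-carbon bond, C7-C2 is half changed at 44% of the stretch of the path in which the bonds change; for the oxygen-carbon bond, O1-C9 is half changed at 56% of that stretch.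

What remains is the product end, where the ring atoms are at bonding distance and the point of interest is what each of the two new bonds looks like. There, 96% into the stretch of the path in which the bonds change, the electronic energy at B3LYP-D3(BJ)/def2-SVP in the gas phase stands at 24.2 kcal/mol below the complex of the two partners; C7-C2 is 1.55 Å long (bond order 0.93), O1-C9 is 1.60 Å long (0.83).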